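Look first at what sits on the reacting atoms in `Fc1cccc(CC[S@@H+:8][SiH2-:5])c1>>Fc1cccc(CC[S:8][SiH3:5])c1`. As drawn, from left to right, this step is a shift of a hydrogen from sulfur to silicon in the Lewis adduct of a silylene with a single thiol molecule, the second half of the insertion into the S-H bond, computed in the gas phase. In the reactant, S8 carries three groups: H8, Si5 and a two-carbon chain. That chain runs through two methylene units to a benzene ring, which bears a fluorine atom meta to the chain. S8 has a formal positive charge. Its neighbour Si5 has a formal negative charge and carries two hydrogens of its own besides S8. The reactant and the product are isomers, one molecule on each side of the arrow, and H8 is the one atom that changes partner. The S8-H8 bond breaks and the Si5-H8 bond forms. What is new in the product is a silicon with three hydrogens on it, a sulfur bearing just the chain and Si5, and a structure drawn with formal charges on neither atom. Geometries from B3LYP-D3(BJ)/def2-SVP; on them electronic energies in the gas phase, barriers from the reactant at its lowest located minimum. Between M06-2X/def2-TZVP and ωB97M-V/def2-TZVP this step's barrier moves by +1.3 kcal/mol: from 18.6 kcal/mol to 19.9 kcal/mol. Computed alike, 141 steps of its class show a median move of +1.0 kcal/mol; between +0.7 kcal/mol and +1.3 kcal/mol fall eight of ten moves: this step lies at the upper edge of that span. What carries over to a next step computed alike is the barrier at M06-2X/def2-TZVP plus the class's median, with an allowance of 0.3 kcal/mol, as an estimate of the barrier at ωB97M-V/def2-TZVP: eight of ten or more of the steps counted came within the allowance. This step's own barriers, 18.6 kcal/mol at M06-2X/def2-TZVP and 19.9 kcal/mol at ωB97M-V/def2-TZVP, differ by 1.3 kcal/mol; the median puts the sum at 19.6 kcal/mol, a distance of 0.3 kcal/mol: within the allowance. This step is itself among the 141 steps counted.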